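`N#CC[C:7]1=[CH:2][C@H:8](c2ccccc2)[O:5][C:9](=O)[CH2:3]1`

I start with the ring. C8 carries the phenyl group and is bonded to the ring oxygen O5. C9 is the carbonyl carbon of the ring's ester group, and O5 sits on it. C3 is a methylene that links C9 to C7. C7 carries the cyanomethyl group and is joined to C2 by the ring's double bond. C2 bears one hydrogen and links on to C8. I count six ring atoms.

I write the step down: `N#CC[C:7]1=[CH:2][C@H:8](c2ccccc2)[O:5][C:9](=O)[CH2:3]1>>N#CC[C:7](/[CH:2]=[CH:8]\c1ccccc1)=[CH2:3].O=[C:9]=[O:5]`

Two bonds have to break: C3-C9 and C8-O5. C3-C7 rises to a double bond. C2-C8 rises to a double bond. C7-C2 drops to a single bond. O5-C9 rises to a double bond, and C9 leaves with its two oxygens as carbon dioxide. As drawn, from left to right, this step is a retro-hetero-Diels-Alder loss of carbon dioxide from a 3,6-dihydro-2-pyranone to a diene.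

The saddle point and the minima on both sides were optimised at B3LYP-D3(BJ)/def2-SVP in the gas phase. Every other level here is a single point on those structures. How high is the barrier? How far does the number differ from one level to another? What does the dispersion term do to it? I fix my terms now: energies are given in electronic energy at B3LYP-D3(BJ)/def2-SVP in the gas phase, unless something else is named, and a barrier is counted from the reactant at its lowest located minimum.

I take the dispersion term alone. At B3LYP-D3(BJ)/def2-SVP, in electronic energy, the D3(BJ) dispersion term lowers the barrier, counted from the reactant at its lowest located minimum, by 1.1 kcal/mol. Next I swap the basis set and keep everything else. Going from B3LYP-D3(BJ)/def2-SVP to B3LYP-D3(BJ)/6-31G(d)//B3LYP-D3(BJ)/def2-SVP, in electronic energy in the gas phase, lowers the barrier, counted from the reactant at its lowest located minimum, by 1.4 kcal/mol. Now I change functional and basis set at once. Going from B3LYP-D3(BJ)/def2-SVP to M06-2X/6-311+G(d,p)//B3LYP-D3(BJ)/def2-SVP, in electronic energy in the gas phase, raises the barrier, counted from the reactant at its lowest located minimum, by 7.2 kcal/mol. One more level of that kind remains. Going from B3LYP-D3(BJ)/def2-SVP to ωB97M-V/def2-TZVP//B3LYP-D3(BJ)/def2-SVP, in electronic energy in the gas phase, raises the barrier, counted from the reactant at its lowest located minimum, by 7.8 kcal/mol.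

I have the shifts written down. Now I want the barriers themselves, level by level. Keeping the structures of the saddle point and of the minima on both sides as B3LYP-D3(BJ)/def2-SVP gave them, the barrier in electronic energy above the reactant at its lowest located minimum in the gas phase is 37.6 kcal/mol at B3LYP-D3(BJ)/def2-SVP, 38.7 kcal/mol at B3LYP/def2-SVP, 36.1 kcal/mol at B3LYP-D3(BJ)/6-31G(d), 44.8 kcal/mol at M06-2X/6-311+G(d,p) and 45.4 kcal/mol at ωB97M-V/def2-TZVP.

Now the other end of the step: the diene with carbon dioxide, set against the ring. What does each level give for the step overall? I begin with a 3.3 kcal/mol reaction energy in electronic energy between the separate, relaxed molecules of the two sides at B3LYP-D3(BJ)/def2-SVP in the gas phase. Beside it stands a 0.1 kcal/mol reaction energy in electronic energy between the separate, relaxed molecules of the two sides at B3LYP/def2-SVP//B3LYP-D3(BJ)/def2-SVP in the gas phase. Next comes a 3.6 kcal/mol reaction energy in electronic energy between the separate, relaxed molecules of the two sides at B3LYP-D3(BJ)/6-31G(d)//B3LYP-D3(BJ)/def2-SVP in the gas phase. Then I write down a 3.5 kcal/mol reaction energy in electronic energy between the separate, relaxed molecules of the two sides at M06-2X/6-311+G(d,p)//B3LYP-D3(BJ)/def2-SVP in the gas phase. I close with a 4.0 kcal/mol reaction energy in electronic energy between the separate, relaxed molecules of the two sides at ωB97M-V/def2-TZVP//B3LYP-D3(BJ)/def2-SVP in the gas phase.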